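The methoxy member: `CC(=O)Oc1ccc([C:8]#[N+:3][S-:2])cc1.CO[CH:6]=[CH2:1]>>CO[C@H:6]1[S:2][N:3]=[C:8](c2ccc(OC(C)=O)cc2)[CH2:1]1`. The methyl member: `CC(=O)Oc1ccc([C:8]#[N+:3][S-:2])cc1.C[CH:6]=[CH2:1]>>CC(=O)Oc1ccc([C:8]2=[N:3][S:2][C@@H:6](C)[CH2:1]2)cc1`. The two reactions drawn here belong to one class: read from left to right, each is a 1,3-dipolar cycloaddition of a nitrile sulfide to an alkene.

Same in both: the nitrile sulfide. It is a benzene ring with the nitrile sulfide unit on one carbon and, para to it, an acetate ester group attached through its oxygen. The unit is the chain C8, N3, S2: C8 is bonded to the ring and triple-bonded to N3, N3 carries the formal plus charge, and S2 at the end carries the formal minus charge. The alkene partners share their reacting atoms too: C1 is a terminal methylene end, double-bonded to C6, and C6 carries one hydrogen and one substituent. In both members two bonds form, C8-C1 and S2-C6, and none breaks as drawn. C1-C6 drops to a single bond. C8-N3 goes from triple to double, and both formal charges are gone in the drawn product.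

The one group that changes is bonded directly to C6, an atom that gains a bond. In the methoxy member the partner is methyl vinyl ether, with an oxygen on C6 that carries a methyl. In the methyl member the partner is propene, with a methyl carbon on C6.

Each product is a five-membered ring of one sulfur, one nitrogen and three carbons, with one carbon-nitrogen double bond. In it C8 bears the aryl ring with its ester, C1 is a ring methylene, and C6, bonded to S2, keeps the methoxy or methyl group.

Two barriers that lie 1.0 kcal/mol or less apart count as too close to call; either member's barrier starts from the separated molecules; all barriers here are electronic energies in the gas phase; no structure is optimised anew for either level: the geometries are those of B3LYP-D3(BJ)/def2-SVP. For the methoxy member the barrier at B3LYP-D3(BJ)/def2-SVP is 3.9 kcal/mol, for the methyl member it is 5.0 kcal/mol; the gap is 1.1 kcal/mol, and the lower barrier is the methoxy member's. The barriers at B3LYP-D3(BJ)/def2-TZVP are 6.4 kcal/mol for the methoxy member and 7.4 kcal/mol for the methyl member; the gap, 1.0 kcal/mol, is too close to call. Set against B3LYP-D3(BJ)/def2-SVP, B3LYP-D3(BJ)/def2-TZVP moves the methoxy member's barrier by +2.5 kcal/mol and the methyl member's by +2.4 kcal/mol; taken as the methyl member's barrier less the methoxy member's, the gap is +1.1 kcal/mol at B3LYP-D3(BJ)/def2-SVP and +1.0 kcal/mol at B3LYP-D3(BJ)/def2-TZVP, a move of 0.1 kcal/mol. Among 522 counted pairs that 364 reactions of the class form, the sizes of the moves have these medians: 2.7 kcal/mol for a barrier, 0.4 kcal/mol for a gap; for eight of ten gaps the move is 0.8 kcal/mol or less; of the 284 pairs whose gap is called at B3LYP-D3(BJ)/def2-SVP, the order at B3LYP-D3(BJ)/def2-TZVP is the same in 254, the reverse in none and too close to call in 30; the count takes in this pair too. When a further pair of the class is taken up, the gap at B3LYP-D3(BJ)/def2-TZVP is estimated as the gap at B3LYP-D3(BJ)/def2-SVP, plus or minus 0.8 kcal/mol in eight cases of ten; the barriers themselves move at least twice as far: 2.7 kcal/mol in the median against 0.4 kcal/mol; how true either level is lies outside these numbers. Here the gap moves by 0.1 kcal/mol, which is within the allowance of 0.8 kcal/mol; the pair's order, called at B3LYP-D3(BJ)/def2-SVP, comes too close to call at B3LYP-D3(BJ)/def2-TZVP.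

How often such an estimate holds was counted on some computed cases of the class; for further cases it may hold less often.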